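`Br[C:9]([CH:7]=[CH2:6])=[CH2:1].O=C1OCC[C:5]1=[CH2:4]`

Two new bonds have to be made, C6-C4 and C1-C5, and no bond breaks outright. In the same step, each of C4-C5, C9-C1 and C6-C7 drops to a single bond, and C7-C9 rises to a double bond. The whole change is written `Br[C:9]([CH:7]=[CH2:6])=[CH2:1].O=C1OCC[C:5]1=[CH2:4]>>O=C1OCC[C@@:5]12[CH2:1][C:9](Br)=[CH:7][CH2:6][CH2:4]2`.

One molecule, `Br[C:9]([CH:7]=[CH2:6])=[CH2:1]`, is an open chain of four carbons that runs C1, C9, C7, C6, with a double bond at each end. C1 and C6 are the two methylene ends of the chain, and neither carries a substituent. The one bromine stands on C9, an inner carbon of the chain and the direct neighbour of C1. The other inner carbon, C7, bears hydrogen alone.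

The second molecule, `O=C1OCC[C:5]1=[CH2:4]`, is a five-membered lactone. Its ring holds the ester oxygen, the carbonyl carbon, two methylene carbons and C5. C5 is bonded to the carbonyl carbon and to one of the ring methylene carbons, and it carries no hydrogen. Its double bond runs out of the ring to C4, a methylene end with no substituent.

The product, `O=C1OCC[C@@:5]12[CH2:1][C:9](Br)=[CH:7][CH2:6][CH2:4]2`, is a spiro compound with C5 as the shared atom. The lactone ring is intact, and a new six-membered ring runs through C5, C1, C9, C7, C6 and C4. C5 now has four carbon neighbours, and the carbonyl carbon, still attached to it, lies outside the new ring. The bromine remains on C9, which is one end of the sole carbon-carbon double bond of the product, with C7 at the other end. C1 is now a ring methylene carbon between C5 and C9, and C4 and C6 are two adjacent ring methylene carbons on the other side.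

For this reaction's class there is a card, counted over 39 reactions that we computed ourselves; as drawn, each is a Diels-Alder reaction, and each has a path that joins its two ends; all of them are computed here along the path that puts the dienophile's carbonyl, cyano or nitro group exo (away from the diene's inner carbons) and places the carbon that bears it 1,3 to the diene's substituted carbon on the new ring, and pair a 2-substituted open-chain diene with a 1,1-disubstituted alkene. Energies are electronic energies at ωB97M-V/def2-TZVP//B3LYP-D3(BJ)/def2-SVP in the gas phase; a barrier counts from the separated molecules. The card's median barrier is 17.6 kcal/mol, and eight of ten of its barriers lie between 15.8 kcal/mol and 18.5 kcal/mol. As an estimate for a member left out, the median of the others has a mean absolute error of 1.0 kcal/mol; for 90% of the members it lies within two kcal/mol. Made without this reaction, the estimate is 17.6 kcal/mol. Its calculated barrier is 16.4 kcal/mol. Among the card's barriers this one lies inside the span that holds eight of ten. At 1.2 kcal/mol too high, the estimate's miss is about as large as the card's mean error of 1.0 kcal/mol. At the saddle point, for C6-C4 eight of ten of the card's reactions have 1.99 Å to 2.11 Å, the card estimates 2.05 Å, and the calculation gives 2.11 Å; for C1-C5 eight of ten of the card's reactions have 2.45 Å to 2.64 Å, the card estimates 2.55 Å, and the calculation gives 2.47 Å. As judged by how far its bonds have changed, the saddle point is early.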